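At the reactant end of the path stand two separate molecules, and no bond between them exists yet. One is `Br[C:6]#[N+:9][O-:1]`, a chain of the three atoms C6, N9 and O1, with bromine on C6, a triple bond between C6 and N9, a formal positive charge on N9 and a formal negative charge on O1. The other is `CC(=O)N(C)[C:5](C)=[CH2:3]`, in which C5 carries a methyl group and the amide nitrogen, and a double bond joins C5 to the terminal methylene carbon C3. That amide nitrogen bears a methyl group and an acetyl group of its own. The reaction as drawn is `Br[C:6]#[N+:9][O-:1].CC(=O)N(C)[C:5](C)=[CH2:3]>>CC(=O)N(C)[C@:5]1(C)[C:6](Br)=[N:9][O:1][CH2:3]1`. As drawn, from left to right, this step is a 1,3-dipolar cycloaddition of a nitrile oxide to an alkene.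

Setting the two sides of the drawing against each other names the bonds involved. Two bonds form, C6-C5 and O1-C3, and each links one molecule to the other. The double bond C5-C3 drops to a single bond. The triple bond between C6 and N9 appears as a double bond in the product `CC(=O)N(C)[C@:5]1(C)[C:6](Br)=[N:9][O:1][CH2:3]1`, and the formal charges on N9 and O1 are gone. The bromine stays on C6, while the methyl group and the amide nitrogen stay on C5, which now carries four different groups. The ring in the product as drawn holds five atoms: C3, C5, C6, N9 and O1.

Energies along the path come from the calculation. The level is B3LYP-D3(BJ)/def2-SVP in the gas phase, the energies are given in electronic energy and a barrier is counted from the complex of the two partners, unless something else is named. Bond orders are Wiberg bond orders in the IAO basis. The atoms to watch are C6 with C5, and O1 with C3: once 3% of the stretch of the path in which the bonds change lies behind, the electronic energy at B3LYP-D3(BJ)/def2-SVP in the gas phase has come to 11.9 kcal/mol above the complex of the two partners; C6-C5 measures 2.59 Å (bond order 0.06), O1-C3 measures 2.57 Å (0.05).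

Where does the transition state lie? The transition state is reached at 31% of the stretch of the path in which the bonds change. How high is it? The computed climb comes out as a barrier that comes to 17.4 kcal/mol in electronic energy above the complex of the two partners at B3LYP-D3(BJ)/def2-SVP in the gas phase. Beside it stands a barrier that comes to 21.7 kcal/mol in electronic energy above the complex of the two partners at ωB97M-V/def2-TZVP//B3LYP-D3(BJ)/def2-SVP in the gas phase. Is the transition state early or late? Early or late is judged here by the bond orders: on average the two forming bonds have come 27% of their way at the transition state (early under 40%, late over 60%), which makes it early; the place on the way, in per cent of the stretch, is a second measure. The path has a single stage.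

Beyond the transition state, C6-C5 and O1-C3 are the bonds to look at again: once 75% of the stretch of the path in which the bonds change lies behind, the electronic energy at B3LYP-D3(BJ)/def2-SVP in the gas phase has come to 5.2 kcal/mol below the complex of the two partners; C6-C5 measures 1.79 Å (bond order 0.77), O1-C3 measures 1.87 Å (0.72). From the point at 75% of that stretch the energy has 33.0 kcal/mol yet to fall to the minimum at the product end of the path. The step has a reaction energy that comes to -38.2 kcal/mol in electronic energy between the minima at the two ends of the path at B3LYP-D3(BJ)/def2-SVP in the gas phase. This step's reaction energy is better taken from ωB97M-V/def2-TZVP, which on the same geometries gives -47.1 kcal/mol.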